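In `[F:3][C:4][F:5].CC(C)(c1cc(F)cc(F)c1)[C:1]#[CH:2]>>CC(C)(c1cc(F)cc(F)c1)[C:1]1=[CH:2][C@:4]1([F:3])[F:5]`, C4-C2 forms and C4-C1 forms, and no bond is drawn as breaking. C4 carries F3 and F5 on both sides of the arrow. C2-C1 is drawn as a triple bond on the left and as a double bond on the right. C1 carries a quaternary carbon with two methyl groups and a difluorinated benzene ring, and C2 keeps its hydrogen. The product is drawn with a three-membered ring that holds two fluorine atoms on one carbon. The step drawn here, read from left to right, is an addition of a singlet carbene to an alkyne (a cyclopropene forms).

How high is the barrier of this step? Is that height a single number, or does it move with the kind of energy quoted and with the level of theory used? Which way does each change move it? Barriers are counted from the separated molecules; unless something else is named they are given in electronic energy, in the gas phase, at ωB97M-V/def2-TZVP//B3LYP-D3(BJ)/def2-SVP. The starting point is a barrier of 12.3 kcal/mol in electronic energy above the separated molecules at ωB97M-V/def2-TZVP//B3LYP-D3(BJ)/def2-SVP in the gas phase.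

Zero-point energy is the vibrational energy that a molecule retains even in its lowest vibrational state. Including this term, the saddle point stands at a barrier of 13.1 kcal/mol in electronic energy with zero-point energy above the separated molecules at ωB97M-V/def2-TZVP//B3LYP-D3(BJ)/def2-SVP in the gas phase. Read as a shift, going from electronic energy to electronic energy with zero-point energy at B3LYP-D3(BJ)/def2-SVP in the gas phase moves the barrier, counted from the separated molecules, by 0.8 kcal/mol, which counts as about the same. The next kind of energy brings a barrier of 12.7 kcal/mol in enthalpy above the separated molecules at ωB97M-V/def2-TZVP//B3LYP-D3(BJ)/def2-SVP in the gas phase. Set beside that, going from electronic energy to enthalpy at B3LYP-D3(BJ)/def2-SVP in the gas phase moves the barrier, counted from the separated molecules, by 0.4 kcal/mol, which counts as about the same. Free energy comes next, with a barrier of 24.2 kcal/mol in free energy (harmonic, 1 atm) above the separated molecules at ωB97M-V/def2-TZVP//B3LYP-D3(BJ)/def2-SVP in the gas phase. In the same terms, going from electronic energy to free energy (harmonic, 1 atm) at B3LYP-D3(BJ)/def2-SVP in the gas phase raises the barrier, counted from the separated molecules, by 11.9 kcal/mol. A change in the treatment of the low modes brings a barrier of 25.2 kcal/mol in free energy (low modes after Grimme, 1 atm) above the separated molecules at ωB97M-V/def2-TZVP//B3LYP-D3(BJ)/def2-SVP in the gas phase. A change of standard state leads to a barrier of 22.3 kcal/mol in free energy (harmonic, 1 M) above the separated molecules at ωB97M-V/def2-TZVP//B3LYP-D3(BJ)/def2-SVP in the gas phase. The same change, applied to the other treatment of the low modes, leads to a barrier of 23.3 kcal/mol in free energy (low modes after Grimme, 1 M) above the separated molecules at ωB97M-V/def2-TZVP//B3LYP-D3(BJ)/def2-SVP in the gas phase.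

What happens when the geometries stay and the level of theory changes? On the geometries optimised at B3LYP-D3(BJ)/def2-SVP, the saddle point's and those of the minima on both sides, the barrier in electronic energy above the separated molecules in the gas phase comes to 5.8 kcal/mol at B3LYP-D3(BJ)/def2-SVP, 7.7 kcal/mol at M06-2X/6-31G(d), 10.5 kcal/mol at M06-2X/def2-TZVP and 12.3 kcal/mol at ωB97M-V/def2-TZVP. Taking the series in turn, set against B3LYP-D3(BJ)/def2-SVP, M06-2X/6-31G(d)//B3LYP-D3(BJ)/def2-SVP raises the barrier, counted from the separated molecules, by 1.9 kcal/mol, both in electronic energy in the gas phase. Along the same series, set against B3LYP-D3(BJ)/def2-SVP, M06-2X/def2-TZVP//B3LYP-D3(BJ)/def2-SVP raises the barrier, counted from the separated molecules, by 4.7 kcal/mol, both in electronic energy in the gas phase.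

Where does the step lead? The path shows a reaction energy of -53.3 kcal/mol in electronic energy between the minima at the two ends of the path at B3LYP-D3(BJ)/def2-SVP in the gas phase. The step closes with a reaction energy of -48.2 kcal/mol in electronic energy between the minima at the two ends of the path at ωB97M-V/def2-TZVP//B3LYP-D3(BJ)/def2-SVP in the gas phase.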